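`CO[c:7]1[cH:3][cH:6]c(=O)o[cH:5]1.CO[C:4]#[CH:9]>>CO[C:7]1=[CH:3][C@H:6]2C(=O)O[C@@H:5]1[C:4](OC)=[CH:9]2`

`O=c1o[cH:5][c:7](C(F)(F)F)[cH:3][cH:6]1.CO[C:4]#[CH:9]>>CO[C:4]1=[CH:9][C@H:6]2C(=O)O[C@@H:5]1[C:7](C(F)(F)F)=[CH:3]2`

The two reactions drawn here belong to one class: read from left to right, each is a Diels-Alder reaction of a 2-pyrone with an alkyne.

What stays the same in both reactions is the alkyne, with C4 and C9 joined by a triple bond, a methoxy group on C4 and a hydrogen on C9. The skeleton of the pyrone is shared as well. It is a six-membered ring of five carbons and one oxygen. The ring oxygen stands between the carbonyl carbon and C5, and the chain C5, C7, C3, C6 leads round to the carbonyl carbon. In the methoxy member as in the trifluoromethyl member, two bonds form, C6-C9 and C5-C4, and no bond breaks as drawn. Within the pyrone, C3-C7 rises to a double bond, C6-C3 drops to a single bond and C7-C5 drops to a single bond; C9-C4 is a double bond in the product. The one group that is changed stands on C7: a methoxy group in the methoxy member, a trifluoromethyl group in the trifluoromethyl member. C7 takes part in neither new bond. It is bonded directly to C5, one end of the new bond C5-C4, and C3 stands between it and C6. Each product is a bridged bicyclic lactone containing a six-membered carbocycle. That carbocycle runs through C5, C7, C3, C6, C9 and C4, and the ester bridge spans C6 and C5.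

Every barrier below is an electronic energy at B3LYP-D3(BJ)/def2-SVP; gaps of 1.0 kcal/mol or less are left uncalled; each structure is the one optimised in the gas phase, and the solvent model is laid on it by a single point; the zero of both barriers is the separated molecules.

In the gas phase one finds a barrier of 15.7 kcal/mol for the methoxy member and of 17.2 kcal/mol for the trifluoromethyl member; the methoxy member's is the lower by 1.5 kcal/mol.

The methoxy member's barrier stands at 16.7 kcal/mol and the trifluoromethyl member's at 18.1 kcal/mol in a conductor-like polarizable continuum model of toluene; the methoxy member's is the lower by 1.4 kcal/mol.

From the gas phase to the conductor-like model of toluene the methoxy member's barrier moves by +1.0 kcal/mol and the trifluoromethyl member's by +0.9 kcal/mol; the gap between the two, counted as the trifluoromethyl member's barrier less the methoxy member's, changes from +1.5 kcal/mol to +1.4 kcal/mol, by 0.1 kcal/mol.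

Over 533 counted pairs, made of 315 reactions of this class, 0.7 kcal/mol is the median size of a barrier's move and 0.2 kcal/mol that of a gap's; eight of ten gaps move by 0.5 kcal/mol or less; the order that is called in the gas phase, in 344 pairs, stands in the conductor-like model of toluene in 320, is turned round in none and is too close to call in 24; this pair is one of those counted.

For a further pair of this class, the gap in the gas phase carries over to the conductor-like model of toluene as it is, within 0.5 kcal/mol in eight cases of ten; the barriers themselves move at least twice as far: 0.7 kcal/mol in the median against 0.2 kcal/mol; what is counted is how the change of medium carries through a pair, not the error of the continuum model.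

With 0.1 kcal/mol, the move of this pair's gap lies within the 0.5 kcal/mol that eight of ten keep; the order of the two holds, with the methoxy member the lower in the gas phase as in the conductor-like model of toluene.

How often such an estimate holds was counted on some computed cases of the class; for further cases it may hold less often.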